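Let us put the reaction on the board as drawn: `C[C@@]1(CC/C=C(/C)CO)[C@@H]2C[C@H]([OH:8])[C@@]1(C)CC2.[n+:9]1(ccc(N(C)C)cc1)[C:3](C)=O.[O-:5][C:2](=O)C>>C[C@]12[C@@H]([O:8][C:3](C)=O)C[C@H](CC1)[C@]2(CC/C=C(/C)CO)C.[C:2](C)(=O)[OH:5].CN(C)c1cc[n:9]cc1`. We begin with what sits around the reacting atoms. O8 is the hydroxyl oxygen of the substrate and carries H8; its carbon is a ring carbon with one hydrogen, joined to a ring methylene and to a ring carbon bearing a methyl group. C3 is the carbonyl carbon of an acetyl group, and it is bonded to N9, the ring nitrogen of the acetyl dimethylaminopyridinium, drawn with the formal positive charge. The dimethylamino group stands on the ring carbon opposite N9. O5 is the acetate oxygen drawn with the formal negative charge, and C2 is the carbon it is bonded to.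

The change drawn is an acyl transfer from an acyl pyridinium ion to an alcohol, with a carboxylate taking the proton.

Comparing the two sides, we see that O8-C3 forms and C3-N9 breaks at C3, and O8-H8 breaks and H8-O5 forms at H8. In the products, O8 bears the acetyl group, O5 bears the former H8, and N9 is a neutral ring nitrogen.

What does the transition state look like? How far is O8 from C3, and how far is C3 from N9? Where does H8 sit between O8 and O5? The optimised structure has O8-C3 of length 1.92 Å and H8-O5 at 1.20 Å and C3-N9 at 1.55 Å and O8-H8 at 1.22 Å at the saddle. For the breaking bonds, we can set beside this a C3-N9 distance of 1.48 Å at the start of the path and an O8-H8 distance of 1.00 Å at the reactant end of the path. For the forming bonds, the computation returns O8-C3 measuring 1.37 Å at the end of the path and an H8-O5 distance of 0.98 Å at the product end.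

We want bond orders too, and here bond orders are Wiberg's, from GFN2-xTB. What do the bonds at C3 show? We read O8-C3 with a bond order of 0.37 at the saddle and C3-N9 with a bond order of 0.79. Around H8 we read O8-H8 with a bond order of 0.40 and H8-O5 with a bond order of 0.43. On the acetate we find C2-O5 with a bond order of 1.29.

How high is the barrier, and where does the step end? The origin of energies and coordinates is the neural network potential OrbMol v2. The potential was built to copy ωB97M-V/def2-TZVPD. A small network taught on like steps at the potential's target DFT level adjusted the electronic energies and left the geometries unchanged. Now for the energies: barriers count from the reactant-side minimum, as gas-phase electronic energy; at the start of the path the molecules lie together as a single complex. The calculation gives this step a 7.0 kcal/mol barrier. Over the whole step we have a -20.5 kcal/mol reaction energy between the minima at either end, with the products still together as one complex. Only one starting arrangement and conformer of the partners was followed. Electronic energies contain no zero-point energy, and a hydrogen moves in this step. At the end of this path the pyridine has left the carbon; a shallow tetrahedral adduct on the way is not ruled out at the reference level.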